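What can be read from the drawings before any energy is quoted? The diene `[CH2:1]=[CH:6][C:2](=[CH2:3])F` carries a fluorine on C2, an inner carbon, and both of its ends, C1 and C3, are plain methylene carbons. Its partner `O=C/[CH:7]=[CH:5]/C(F)(F)F` has an aldehyde group on C7 and a trifluoromethyl group on C5, on opposite sides of the double bond between them. In the product `O=C[C@H:7]1[CH2:1][CH:6]=[C:2](F)[CH2:3][C@@H:5]1C(F)(F)F` a six-membered carbon ring is drawn, so two new bonds are needed: C1-C7 forms and C3-C5 forms. C1-C6, C2-C3 and C7-C5 each drop to a single bond, and C6-C2 rises to a double bond that keeps the fluorine on C2. The labelled reaction is `F[C:2]([CH:6]=[CH2:1])=[CH2:3].O=C/[CH:7]=[CH:5]/C(F)(F)F>>O=C[C@H:7]1[CH2:1][CH:6]=[C:2](F)[CH2:3][C@@H:5]1C(F)(F)F`.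

The saddle point located for this step has the reacting atoms in a ring of six, with the diene s-cis and an endo arrangement. Its geometry, like those of the minima on both sides, was optimised at B3LYP-D3(BJ)/def2-SVP in the gas phase; every other level enters as a single point on these structures.

How high is the barrier, and how does the number depend on the level that is asked? A convention has to be fixed before anything is quoted: barriers are counted from the separated molecules; unless something else is named they are given in electronic energy, in the gas phase, at B3LYP-D3(BJ)/def2-SVP.

With the convention settled, on the geometries optimised at B3LYP-D3(BJ)/def2-SVP, the saddle point's and those of the minima on both sides, the barrier in electronic energy above the separated molecules in the gas phase comes to 7.3 kcal/mol at B3LYP-D3(BJ)/def2-SVP, 7.0 kcal/mol at B3LYP-D3(BJ)/6-31G(d) and 14.3 kcal/mol at ωB97X-D/6-311+G(d,p).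

What does the reaction release? The geometry's own level yields a -49.6 kcal/mol reaction energy in electronic energy between the separate, relaxed molecules of the two sides at B3LYP-D3(BJ)/def2-SVP in the gas phase. The same question put with the other basis set brings a -48.6 kcal/mol reaction energy in electronic energy between the separate, relaxed molecules of the two sides at B3LYP-D3(BJ)/6-31G(d)//B3LYP-D3(BJ)/def2-SVP in the gas phase. The third level returns a -50.8 kcal/mol reaction energy in electronic energy between the separate, relaxed molecules of the two sides at ωB97X-D/6-311+G(d,p)//B3LYP-D3(BJ)/def2-SVP in the gas phase.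

How do the barriers stand against the geometry's own level? Taking the levels in the same order, set against B3LYP-D3(BJ)/def2-SVP, B3LYP-D3(BJ)/6-31G(d)//B3LYP-D3(BJ)/def2-SVP moves the barrier, counted from the separated molecules, by 0.3 kcal/mol, which counts as about the same, both in electronic energy in the gas phase. For the remaining level, set against B3LYP-D3(BJ)/def2-SVP, ωB97X-D/6-311+G(d,p)//B3LYP-D3(BJ)/def2-SVP raises the barrier, counted from the separated molecules, by 7.0 kcal/mol, both in electronic energy in the gas phase.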